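The forecaster thought at once of a ring closure in a single event, with a three-atom piece expected to add across a carbon-carbon double bond. The drawn structures are quickly read. Partner A is `[CH:8]#[N+:4][NH-:9]`, which bears N4, C8 and N9, and partner B is `[CH2:3]=[CH:7]CC(C)C`, which bears C3 and C7. In partner A the three labelled atoms stand in a row, with N4 in the middle carrying the formal positive charge and N9 at one end carrying the negative one. In partner B the double bond lies at the end of the chain; C7 bears the isobutyl group and C3 is the terminal methylene carbon. In the product `CC(C)C[C@H:7]1[CH:8]=[N:4][NH:9][CH2:3]1` the bond C8-C7 forms and the bond N9-C3 forms. The ring as drawn has five members, and the isobutyl group hangs on a ring carbon next to C8.

From that picture the forecaster reasoned about the two ends of the three-atom piece. It thought that the carbon end should be the stronger bond maker of the two. It reasoned that the nitrogen end should seek carbon with less appetite. The carbon-carbon contact was therefore expected to be the tighter one at the top of the hill. The forecaster argued that the branch on C7 should hold that approach back somewhat, so that the two distances would differ without being wildly apart.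

On the position of the top of the hill, the forecaster reasoned from the energy balance. It expected a strong release of energy, since two pi bonds would be traded for two sigma bonds. A transition state close to the starting side was what it expected from that, with both new contacts still long and the three-atom piece expected to be bent only a little.

For the height of the hill, the forecaster judged that an alkene with no special substituent should meet a low barrier with this kind of partner, though one that would still count. It thought that counting from the weak complex of the two molecules would add something to the value counted from the separated molecules.

Now to what the computation has to say, beginning with the geometry. As for the course of the reaction, the path runs in one stage. At the top, the reacting atoms form a ring of five atoms. The carbon-carbon contact comes out as a C8-C7 distance of 2.30 Å at the transition state, against a C8-C7 distance of 1.52 Å at the product end of the path. The blind forecast of 2.22 Å for C8-C7 at the transition state is 0.08 Å shorter than the calculated value and counts as a hit. The nitrogen-carbon contact is next. The optimised structure has an N9-C3 distance of 2.43 Å, and the finished ring has an N9-C3 distance of 1.47 Å at the product end of the path. For this second contact, the blind forecast of 2.40 Å for N9-C3 at the transition state is 0.03 Å shorter than the calculated value and counts as a hit.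

Distances are one way of seeing how much bonding is there; bond orders are another. A word on definitions: the bond orders are of Wiberg's kind, in the IAO basis and the charges are IAO charges, at B3LYP-D3(BJ)/def2-SVP. For the new bonds, the bond order of C8-C7 at the transition state, 0.27, and that of N9-C3, 0.23, are about the same. The bonds that were already present show a bond order of 1.68 for C7-C3 at the transition state and a bond order of 2.12 for C8-N4. Between the two nitrogens there is a bond order of 1.48 for N4-N9. Read as progress along the way, the two forming bonds have made 25% of their change in bond order on average. How evenly the changes run is expressed by a synchronicity of 0.92 at the transition state. Charge passed between the molecules is tiny on this count: the calculation finds a net charge of 0.01 e on partner A at the transition state. On where the saddle point lies, the blind forecast that the transition state would be early holds: the saddle point is early.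

That leaves the energies, and they need a convention: the level is ωB97M-V/def2-TZVP//B3LYP-D3(BJ)/def2-SVP in the gas phase and the energies are given in electronic energy, unless something else is named; a barrier is counted from the complex of the two partners. Across the whole step the result is a -63.7 kcal/mol reaction energy in electronic energy between the minima at the two ends of the path at ωB97M-V/def2-TZVP//B3LYP-D3(BJ)/def2-SVP in the gas phase. The climb to the saddle point is a barrier in electronic energy above the complex of the two partners at ωB97M-V/def2-TZVP//B3LYP-D3(BJ)/def2-SVP in the gas phase that comes to 12.3 kcal/mol. Concerning that height, the blind forecast of 12.0 kcal/mol for the barrier in electronic energy above the complex of the two partners at ωB97M-V/def2-TZVP//B3LYP-D3(BJ)/def2-SVP in the gas phase lies 0.3 kcal/mol under the calculated value and counts as a hit.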